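The bonds to make and break, by label, stand in this drawing: `O=[C:8]=[CH:7]/[CH:3]=[CH:1]\[CH:5]=[CH:9]\C1OCCO1>>O=[C:8]1[CH:7]=[CH:3][CH:1]=[CH:5][C@H:9]1C1OCCO1`. The step drawn here, read from left to right, is a six-electron ring closure of a dienylketene to a cyclohexa-2,4-dienone. C8-C9 forms, and it is the one new bond of the step. C8-C7 drops to a single bond, C3-C1 drops to a single bond, and C5-C9 drops to a single bond. C7-C3 rises to a double bond, and C1-C5 rises to a double bond. The starting material is an open chain of six carbons with C8 and C9 at its ends. C8 is the ketene carbon, and it carries the oxygen. Around C3 and C1 the chain is drawn cis, with C7 and C5 on the same side. Around C5 and C9 it is drawn trans, with C1 and the acetal carbon on opposite sides. C9 bears one hydrogen and that acetal carbon, which sits in a five-membered ring with two oxygens and a two-carbon bridge. In the product C8 is a ketone carbon in a six-membered carbon ring, and C9 is a stereocentre, drawn as a single configuration. Every barrier is taken from the minimum at the reactant end of the path; no structure was relaxed in a solvent model: each such model acts on the gas-phase geometries as they are; barriers are told in electronic energy, at B3LYP-D3(BJ)/def2-SVP. For this step the calculation gives a barrier of 5.9 kcal/mol in the gas phase and of 5.8 kcal/mol in a conductor-like polarizable continuum model of acetonitrile; the shift with the change of medium is -0.1 kcal/mol. Looking at all 67 counted steps of this class, the barrier shifts by a median of -0.4 kcal/mol, in eight of ten steps by -0.5 kcal/mol to -0.1 kcal/mol; this step belongs to those counted and lies at the upper edge of that span. Should a further step of the class come up, the barrier in the gas phase less 0.4 kcal/mol serves as the estimate of the one in the conductor-like model of acetonitrile; the margin that goes with the estimate is 0.3 kcal/mol, the span's greatest distance from the median; that margin is on the change of medium alone; the margin of this class is larger than half of its median shift (0.3 kcal/mol against 0.4 kcal/mol): in eight of ten counted steps the barrier shifts the same way, by -0.5 kcal/mol at one end and -0.1 kcal/mol at the other. This step's barrier by the rule is 5.9 kcal/mol less 0.4 kcal/mol, which is 5.5 kcal/mol, and the calculation in the conductor-like model of acetonitrile has 5.8 kcal/mol; the two lie 0.3 kcal/mol apart, inside the margin; without the 0.4 kcal/mol of the rule the gap is 0.1 kcal/mol, the smaller of the two: here the 0.4 kcal/mol takes the estimate further off.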